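Look at `FC(F)(F)O/[CH:4]=[CH:6]\[CH2:1][N:5]=[N+:8]=[N-:3]>>FC(F)(F)O[C@H:4]([N:3]=[N+:8]=[N-:5])[CH:6]=[CH2:1]`, and you see what has to happen: N3-C4 forms and N5-C1 breaks. In the reactant the azide is bound to C1 through N5, and in the product it is bound to C4 through N3, its other terminal nitrogen. The trifluoromethoxy group stands on C4 in both structures. C6-C4 drops to a single bond, and C1-C6 rises to a double bond. The step drawn here, read from left to right, is a [3,3]-sigmatropic shift of an allylic azide (Winstein rearrangement).

So how high is the barrier? And when someone quotes you a value, which barrier do they mean? How does the value move with the kind of energy, and how does it move with the level of theory? Let's fix the ground rules. Here the level is ωB97M-V/def2-TZVP//B3LYP-D3(BJ)/def2-SVP in the gas phase, energies are told in electronic energy and a barrier is measured from the reactant at its lowest located minimum, save where something else is named. For this step you start from a 29.0 kcal/mol barrier in electronic energy above the reactant at its lowest located minimum at ωB97M-V/def2-TZVP//B3LYP-D3(BJ)/def2-SVP in the gas phase.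

Now walk through the kinds of energy. Put in zero-point energy and the step shows a 27.7 kcal/mol barrier in electronic energy with zero-point energy above the reactant at its lowest located minimum at ωB97M-V/def2-TZVP//B3LYP-D3(BJ)/def2-SVP in the gas phase. As a shift, going from electronic energy to electronic energy with zero-point energy at B3LYP-D3(BJ)/def2-SVP in the gas phase lowers the barrier, counted from the reactant at its lowest located minimum, by 1.3 kcal/mol. What about enthalpy? Here you meet a 27.3 kcal/mol barrier in enthalpy above the reactant at its lowest located minimum at ωB97M-V/def2-TZVP//B3LYP-D3(BJ)/def2-SVP in the gas phase. Read as a shift, going from electronic energy to enthalpy at B3LYP-D3(BJ)/def2-SVP in the gas phase lowers the barrier, counted from the reactant at its lowest located minimum, by 1.7 kcal/mol.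

Next comes the quantity that a rate constant depends on: the gap between the saddle point and its starting structure once heat and molecular motion are counted in. For this step the calculation has a 29.4 kcal/mol barrier in free energy (harmonic, 1 atm) above the reactant at its lowest located minimum at ωB97M-V/def2-TZVP//B3LYP-D3(BJ)/def2-SVP in the gas phase. Seen as a shift, going from electronic energy to free energy (harmonic, 1 atm) at B3LYP-D3(BJ)/def2-SVP in the gas phase moves the barrier, counted from the reactant at its lowest located minimum, by 0.4 kcal/mol: the two values count as about the same. What do the low modes do? Treat them after Grimme and you have a 28.6 kcal/mol barrier in free energy (low modes after Grimme, 1 atm) above the reactant at its lowest located minimum at ωB97M-V/def2-TZVP//B3LYP-D3(BJ)/def2-SVP in the gas phase. And the standard state? The harmonic treatment now gives a 29.4 kcal/mol barrier in free energy (harmonic, 1 M) above the reactant at its lowest located minimum at ωB97M-V/def2-TZVP//B3LYP-D3(BJ)/def2-SVP in the gas phase. With the Grimme treatment you find a 28.6 kcal/mol barrier in free energy (low modes after Grimme, 1 M) above the reactant at its lowest located minimum at ωB97M-V/def2-TZVP//B3LYP-D3(BJ)/def2-SVP in the gas phase.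

Now go back to electronic energy, hold the geometries and vary the level alone. Keeping the structures of the saddle point and of the minima on both sides as B3LYP-D3(BJ)/def2-SVP gave them, the barrier in electronic energy above the reactant at its lowest located minimum in the gas phase is 26.3 kcal/mol at B3LYP-D3(BJ)/def2-SVP, 23.3 kcal/mol at B3LYP-D3(BJ)/6-31G(d), 32.7 kcal/mol at ωB97X-D/def2-SVP, 31.1 kcal/mol at ωB97X-D/def2-TZVP and 29.0 kcal/mol at ωB97M-V/def2-TZVP. Keep the functional of the geometry and swap the basis set: in electronic energy in the gas phase, the change from B3LYP-D3(BJ)/def2-SVP to B3LYP-D3(BJ)/6-31G(d)//B3LYP-D3(BJ)/def2-SVP lowers the barrier, counted from the reactant at its lowest located minimum, by 3.0 kcal/mol. Swap the functional instead, and in electronic energy in the gas phase, the change from B3LYP-D3(BJ)/def2-SVP to ωB97X-D/def2-SVP//B3LYP-D3(BJ)/def2-SVP raises the barrier, counted from the reactant at its lowest located minimum, by 6.4 kcal/mol. Give that functional the triple-zeta basis set, and in electronic energy in the gas phase, the change from B3LYP-D3(BJ)/def2-SVP to ωB97X-D/def2-TZVP//B3LYP-D3(BJ)/def2-SVP raises the barrier, counted from the reactant at its lowest located minimum, by 4.8 kcal/mol.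

Where does the step lead? The path has a reaction energy of -0.4 kcal/mol in electronic energy between the minima at the two ends of the path at B3LYP-D3(BJ)/def2-SVP in the gas phase. The step has a reaction energy of -1.6 kcal/mol in electronic energy between the minima at the two ends of the path at ωB97M-V/def2-TZVP//B3LYP-D3(BJ)/def2-SVP in the gas phase.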